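`CC/[C:4](C)=[S+:7]/[O-:1].c1coc([C:2]#[CH:5])n1>>CC[C@:4]1(C)[S:7][O:1][C:2](c2ncco2)=[CH:5]1`

`CC/[C:4](C)=[S+:7]/[O-:1].FC(F)(F)[C:2]#[CH:5]>>CC[C@@:4]1(C)[S:7][O:1][C:2](C(F)(F)F)=[CH:5]1`

The two reactions shown share their class: either one, taken from left to right as drawn, is a 1,3-dipolar cycloaddition of a sulfine (a thiocarbonyl oxide) to an alkyne.

One group separates the two reactions: C2 of the alkyne bears an oxazol-2-yl group in the oxazol-2-yl member and a trifluoromethyl group in the trifluoromethyl member. On the left-hand side of each member stand two molecules. One is the sulfine, in which C4 carries an ethyl and a methyl group and is doubly bonded to S7, with a positive formal charge on S7 and a negative one on O1. The other is a terminal alkyne, with C2 triply bonded to C5 and a hydrogen on C5. On the right-hand side stands one molecule, a ring of five atoms running C4, S7, O1, C2, C5, and it carries no formal charges. The right-hand side has two bonds that the left-hand side lacks: C4-C5 and O1-C2. C4-S7 is a single bond there, and C5-C2 a double bond within the ring. No link between two atoms is gone in either member. The changed group stands on an atom whose bonds change: on the left-hand side on the alkyne carbon C2, on the right-hand side on the ring carbon C2, which is bonded to O1 and doubly bonded to C5.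

Either member's reaction energy is a difference between the separate, relaxed molecules of the two sides: right-hand side less left-hand side; at neither level is a structure relaxed again: reactants and products stand as optimised at B3LYP-D3(BJ)/def2-SVP; neither the kind of energy nor the medium changes: each number is an electronic reaction energy in the gas phase; two reaction energies within 1.0 kcal/mol of each other are too close to call; otherwise the more negative one is named as the lower.

The oxazol-2-yl member's reaction energy at B3LYP-D3(BJ)/def2-SVP amounts to -62.0 kcal/mol, the trifluoromethyl member's to -64.6 kcal/mol; the two differ by 2.6 kcal/mol, with the trifluoromethyl member the lower.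

At ωB97M-V/def2-TZVP the reaction energy of the oxazol-2-yl member is -51.2 kcal/mol and that of the trifluoromethyl member -53.2 kcal/mol; the trifluoromethyl member's reaction energy is the lower of the two, by 2.0 kcal/mol.

The difference, the trifluoromethyl member's reaction energy less the oxazol-2-yl member's, is itself a reaction energy: that of a formal exchange, the trifluoromethyl member's reaction run forwards and the oxazol-2-yl member's run backwards.

The shifts from B3LYP-D3(BJ)/def2-SVP to ωB97M-V/def2-TZVP are +10.8 kcal/mol (the oxazol-2-yl member) and +11.4 kcal/mol (the trifluoromethyl member); with its sign, the difference is -2.6 kcal/mol before and -2.0 kcal/mol after the change, 0.6 kcal/mol apart.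

Within the class (566 counted pairs from 461 reactions), the median shift of a reaction energy is 11.6 kcal/mol in size, the median change of a difference 0.6 kcal/mol; eight in ten differences change by 1.8 kcal/mol or less; 435 pairs can be ranked at B3LYP-D3(BJ)/def2-SVP, and at ωB97M-V/def2-TZVP the ranking is unchanged in 374, reversed in none and lost, as too close, in 61; this pair was itself counted.

Given a further pair from this class, no correction is applied: the difference at B3LYP-D3(BJ)/def2-SVP is taken over at ωB97M-V/def2-TZVP, and eight times out of ten that misses by 1.8 kcal/mol or less; the ranking is kept in 374 of 435 ranked pairs; one reaction energy alone shifts by 11.6 kcal/mol in the median, at least double the 0.6 kcal/mol of a difference; whether either level is right in itself, these counts do not say.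

This pair: a change of 0.6 kcal/mol in the difference, within the 1.8 kcal/mol that covers eight pairs in ten; the trifluoromethyl member stays the lower member, at B3LYP-D3(BJ)/def2-SVP and at ωB97M-V/def2-TZVP.

How often such an estimate holds was counted on some computed cases of the class; for further cases it may hold less often.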